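`CC(C)(C)O[C:4]1=[C:6](C#N)[C@H:7]2O[C@@H:1]1[CH:2]=[CH:3]2`

How high is the barrier of this step, and what does that height depend on when the kind of energy and the starting point of the count are named?

C4 carries the tert-butoxy group and C6 carries the cyano group, and these two carbons share the substituted ring double bond. C4 is bonded to the bridgehead C1, and C6 is bonded to the bridgehead C7. An oxygen bridges C1 and C7, while the second double bond, C2-C3, bears only hydrogens. As drawn, the reaction is `CC(C)(C)O[C:4]1=[C:6](C#N)[C@H:7]2O[C@@H:1]1[CH:2]=[CH:3]2>>CC(C)(C)O[c:4]1[c:6](C#N)[cH:7]o[cH:1]1.[CH:3]#[CH:2]`. As drawn, from left to right, this step is a retro-Diels-Alder loss of an alkyne from a 7-oxanorbornadiene to a furan. C7-C3 and C1-C2 break, C2 and C3 leave as the alkyne `C#C`, and the ring that holds the oxygen remains as the furan `CC(C)(C)Oc1cocc1C#N`.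

The forecaster reasoned that two carbon-carbon single bonds would have to be stretched at once before the furan forms. The forecaster argued that the oxygen bridge should still keep the climb under that of carbocyclic analogues. The forecaster reasoned that the forward addition of a furan to an alkyne would release energy, so that losing the alkyne should cost energy. The tert-butoxy and cyano groups on the furan were expected to trim that cost.

Now the calculation: barriers are counted from the reactant at its lowest located minimum; unless something else is named they are given in electronic energy, in the gas phase, at ωB97M-V/def2-TZVP//B3LYP-D3(BJ)/def2-SVP. The saddle point stands at a barrier in electronic energy above the reactant at its lowest located minimum at ωB97M-V/def2-TZVP//B3LYP-D3(BJ)/def2-SVP in the gas phase that comes to 48.3 kcal/mol. The blind forecast of 32.0 kcal/mol for the barrier in electronic energy above the reactant at its lowest located minimum at ωB97M-V/def2-TZVP//B3LYP-D3(BJ)/def2-SVP in the gas phase lies 16.3 kcal/mol under the calculated value.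

The series of energies starts from that electronic value. Next comes a barrier in electronic energy with zero-point energy above the reactant at its lowest located minimum at ωB97M-V/def2-TZVP//B3LYP-D3(BJ)/def2-SVP in the gas phase that comes to 44.7 kcal/mol. Enthalpy brings a barrier in enthalpy above the reactant at its lowest located minimum at ωB97M-V/def2-TZVP//B3LYP-D3(BJ)/def2-SVP in the gas phase that comes to 45.4 kcal/mol.

The free energy of activation is the difference in Gibbs energy between the saddle point and the starting minimum, the quantity that enters the rate constant of transition state theory. The harmonic treatment yields a barrier in free energy (harmonic, 1 atm) above the reactant at its lowest located minimum at ωB97M-V/def2-TZVP//B3LYP-D3(BJ)/def2-SVP in the gas phase that comes to 44.1 kcal/mol. Treating the low modes after Grimme yields a barrier in free energy (low modes after Grimme, 1 atm) above the reactant at its lowest located minimum at ωB97M-V/def2-TZVP//B3LYP-D3(BJ)/def2-SVP in the gas phase that comes to 44.3 kcal/mol. The molar standard state comes with a barrier in free energy (harmonic, 1 M) above the reactant at its lowest located minimum at ωB97M-V/def2-TZVP//B3LYP-D3(BJ)/def2-SVP in the gas phase that comes to 44.1 kcal/mol and with a barrier in free energy (low modes after Grimme, 1 M) above the reactant at its lowest located minimum at ωB97M-V/def2-TZVP//B3LYP-D3(BJ)/def2-SVP in the gas phase that comes to 44.3 kcal/mol.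

A second starting point gives a barrier in electronic energy above the minimum at the reactant end of the path at ωB97M-V/def2-TZVP//B3LYP-D3(BJ)/def2-SVP in the gas phase that comes to 48.3 kcal/mol.

The path closes with a reaction energy in electronic energy between the minima at the two ends of the path at ωB97M-V/def2-TZVP//B3LYP-D3(BJ)/def2-SVP in the gas phase that comes to 21.3 kcal/mol. The calculation also holds a reaction energy in electronic energy between the minima at the two ends of the path at B3LYP-D3(BJ)/def2-SVP in the gas phase that comes to 20.2 kcal/mol. Last stands a reaction energy in electronic energy between the separate, relaxed molecules of the two sides at ωB97M-V/def2-TZVP//B3LYP-D3(BJ)/def2-SVP in the gas phase that comes to 24.5 kcal/mol. The blind forecast of 8.0 kcal/mol for the reaction energy in electronic energy between the separate, relaxed molecules of the two sides at ωB97M-V/def2-TZVP//B3LYP-D3(BJ)/def2-SVP in the gas phase lies 16.5 kcal/mol under the calculated value.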